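`[CH3:7][OH:8].CC(C)OC[CH:1]=[O:4]>>[CH2:7]=[O:8].CC(C)OC[CH2:1][OH:4]`

`[CH3:7][OH:8].c1cc(C[CH:1]=[O:4])ccn1>>[CH2:7]=[O:8].c1cc(C[CH2:1][OH:4])ccn1`

Read from left to right, both reactions drawn here are of one class: each is an uncatalysed transfer of two hydrogens from an alcohol to a carbonyl group.

What stays the same in the isopropoxy member and the 4-pyridyl member is the reacting core. In both, the alcohol is methanol, whose carbon C7 carries H7 and whose oxygen O8 carries H8, and the other molecule is an aldehyde, with its carbonyl carbon C1 doubly bonded to O4. The bonds that change are shared as well. H7 passes from C7 to C1: H7-C7 breaks and H7-C1 forms. H8 passes from O8 to O4: O8-H8 breaks and H8-O4 forms. The C7-O8 bond rises to a double bond, and the C1-O4 bond drops to a single bond. The one difference is the group on the methylene carbon bonded to C1. That methylene carbon neither forms nor breaks a bond in either reaction, and the group stands on it, next to a reacting atom and on none itself. In the isopropoxy member the group is attached through its oxygen. In the 4-pyridyl member it is a ring of six atoms, one of them nitrogen, attached through the carbon opposite that nitrogen. Each reaction gives formaldehyde and a primary alcohol, in which C1 carries the former H7 and O4 carries the former H8, with the changed group still in its place.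

The kind of energy and the medium stay the same throughout: electronic energy, in the gas phase; the zero of both barriers is the separated molecules; no lower barrier is named where the two lie within 1.0 kcal/mol; one set of geometries, from B3LYP-D3(BJ)/def2-SVP, serves both levels.

At M06-2X/def2-TZVP the barrier is 26.8 kcal/mol for the isopropoxy member and 28.1 kcal/mol for the 4-pyridyl member: the isopropoxy member has the lower barrier, by 1.3 kcal/mol.

The isopropoxy member comes to a barrier of 28.4 kcal/mol at ωB97M-V/def2-TZVP, the 4-pyridyl member to one of 29.6 kcal/mol: the two lie 1.2 kcal/mol apart, and the isopropoxy member has the lower barrier.

The isopropoxy member's barrier moves by +1.6 kcal/mol from M06-2X/def2-TZVP to ωB97M-V/def2-TZVP, the 4-pyridyl member's by +1.5 kcal/mol; the 4-pyridyl member's barrier less the isopropoxy member's makes a gap of +1.3 kcal/mol before the change and of +1.2 kcal/mol after, a move of 0.1 kcal/mol.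

Across 250 counted pairs of 226 reactions in this class, a barrier's move has a median size of 1.3 kcal/mol, a gap's move one of 0.2 kcal/mol, and eight of ten gaps move by no more than 0.3 kcal/mol; of the 124 pairs whose gap is called at M06-2X/def2-TZVP, the order at ωB97M-V/def2-TZVP is the same in 112, the reverse in none and too close to call in 12; this pair is among those counted.

Turning to a further pair of the class, the estimate of the gap at ωB97M-V/def2-TZVP is the gap at M06-2X/def2-TZVP, to within 0.3 kcal/mol in eight cases of ten; the barriers themselves move at least twice as far: 1.3 kcal/mol in the median against 0.2 kcal/mol; these numbers are on the change of level alone, not on how true either level is.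

Here the gap moves by 0.1 kcal/mol, which is within the allowance of 0.3 kcal/mol; the isopropoxy member has the lower barrier at M06-2X/def2-TZVP and at ωB97M-V/def2-TZVP alike: the order holds.

How often such an estimate holds was counted on some computed cases of the class; for further cases it may hold less often.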